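Take the two partners as they are drawn, and stay with the atoms that will react. On one side you have `C=[N+]=[N-]`, and the labels fall like this: `[CH2:4]=[N+:1]=[N-:9]`. C4 is a methylene end, with two hydrogens on it and no other group. It is double-bonded to N1, the central nitrogen, which carries the formal plus charge. N9, the terminal nitrogen, carries the formal minus charge and has no substituent. On the other side you have `C#CCc1ncco1`, labelled `c1coc(C[C:3]#[CH:7])n1`. C3 and C7 are joined by a triple bond. C7 is the terminal carbon and bears one hydrogen. C3 bears a methylene link, and that link runs to a ring carbon standing between the ring oxygen and the ring nitrogen. The ring itself is five-membered and holds one oxygen and one nitrogen. So the ring stands on the C3 side of the triple bond, and C7 has hydrogen alone.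

Now write the step down: `[CH2:4]=[N+:1]=[N-:9].c1coc(C[C:3]#[CH:7])n1>>c1coc(C[C:3]2=[CH:7][N:9]=[N:1][CH2:4]2)n1`. The step drawn here, read from left to right, is a 1,3-dipolar cycloaddition of a diazo compound to an alkyne. Follow the labels across the arrow. C4 ends up bonded to C3 and N9 to C7, so two bonds form, C4-C3 and N9-C7. In the drawn product a ring of five atoms closes, running C3, C7, N9, N1, C4. C4-N1 drops to a single bond, and C3-C7 drops to a double bond. The methylene link and its ring stay on C3.

Now you need the terms for the numbers. Here the level is B3LYP-D3(BJ)/def2-SVP in the gas phase, energies are told in electronic energy and a barrier is measured from the complex of the two partners, save where something else is named. Also, by bond order is meant the Wiberg bond order in the IAO basis, by charge the IAO charge.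

Where does the transition state lie? 30% of the stretch of the path in which the bonds change lies before the transition state. How high is it? The calculation finds an 18.2 kcal/mol barrier above the complex of the two partners, in electronic energy at B3LYP-D3(BJ)/def2-SVP in the gas phase, with a 20.0 kcal/mol barrier above the complex of the two partners, in electronic energy at ωB97M-V/def2-TZVP//B3LYP-D3(BJ)/def2-SVP in the gas phase right beside it. How far have the forming bonds come there? At the transition state the two forming bonds stand, on average, at 27% of their change in bond order; under 40% counts as early and over 60% as late, so it is early; the per cent of the stretch measures something else, the place on the way. Note also that the path has a single stage.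

Where do C4-C3 and N9-C7 stand further on? The point at 50% of the stretch of the path in which the bonds change has an electronic energy at B3LYP-D3(BJ)/def2-SVP in the gas phase of 9.6 kcal/mol above the complex of the two partners, with 1.95 Å for C4-C3 (bond order 0.65), 2.18 Å for N9-C7 (0.52). And what do C4-C3 and N9-C7 look like at the last point we take? The point at 96% of that stretch has an energy of -40.6 kcal/mol, with 1.51 Å for C4-C3 (bond order 1.00), 1.61 Å for N9-C7 (0.98). The point at 96% of that stretch is not the path's end: its energy stands 9.7 kcal/mol above the minimum at the product end of the path. For the step as a whole, the calculation gives a -50.3 kcal/mol reaction energy between the minima at the two ends of the path, in electronic energy at B3LYP-D3(BJ)/def2-SVP in the gas phase.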